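`C[N+:6]([B-:3](F)(F)[CH2:5][C:1](C1CC1)=[CH2:9])=[CH2:8]`

Let us start with the ring on the board: C1, C5, B3, N6, C8 and C9, six atoms, with C9 and C8 as the two ends that are still apart in the reactant. Here is the step as drawn: `C[N+:6]([B-:3](F)(F)[CH2:5][C:1](C1CC1)=[CH2:9])=[CH2:8]>>C[N:6]([B:3](F)F)[CH2:8][CH2:9][C:1](C1CC1)=[CH2:5]`. As drawn, from left to right, this step is a transfer of the allyl group from boron to the imine carbon within the adduct of an allylborane with an imine, over a ring of six, giving an aminoborane.

Going around the ring, we can read off what must change. C9-C8 forms and C5-B3 breaks. C1-C5 rises to a double bond, C9-C1 drops to a single bond, and N6-C8 drops to a single bond. Boron and nitrogen carry formal charges on the left, and those charges are gone on the right.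

So we have one saddle point to think about, and we want its height. What do we mean by that height? Which kind of energy do we quote, and where do we put the zero?

We need a convention for the board: unless something else is named, barriers are counted from the reactant at its lowest located minimum and given in electronic energy, in the gas phase, at ωB97M-V/def2-TZVP//B3LYP-D3(BJ)/def2-SVP. In that convention the calculation finds a barrier that comes to 5.8 kcal/mol above the reactant at its lowest located minimum, in electronic energy at ωB97M-V/def2-TZVP//B3LYP-D3(BJ)/def2-SVP in the gas phase.

Now we walk through the kinds of energy, one at a time, beginning from this bare electronic value. Zero-point energy is the vibrational energy that a molecule keeps even at absolute zero. Including it, we write a barrier that comes to 6.1 kcal/mol above the reactant at its lowest located minimum, in electronic energy with zero-point energy at ωB97M-V/def2-TZVP//B3LYP-D3(BJ)/def2-SVP in the gas phase. Going from electronic energy to electronic energy with zero-point energy at B3LYP-D3(BJ)/def2-SVP in the gas phase moves the barrier, counted from the reactant at its lowest located minimum, by 0.3 kcal/mol: the two values count as about the same. Enthalpy is the next line on the board, and there we have a barrier that comes to 5.4 kcal/mol above the reactant at its lowest located minimum, in enthalpy at ωB97M-V/def2-TZVP//B3LYP-D3(BJ)/def2-SVP in the gas phase. For free energy in the harmonic treatment we arrive at a barrier that comes to 7.5 kcal/mol above the reactant at its lowest located minimum, in free energy (harmonic, 1 atm) at ωB97M-V/def2-TZVP//B3LYP-D3(BJ)/def2-SVP in the gas phase. Going from electronic energy to free energy (harmonic, 1 atm) at B3LYP-D3(BJ)/def2-SVP in the gas phase raises the barrier, counted from the reactant at its lowest located minimum, by 1.7 kcal/mol. Turning to the treatment of low modes, we write a barrier that comes to 7.0 kcal/mol above the reactant at its lowest located minimum, in free energy (low modes after Grimme, 1 atm) at ωB97M-V/def2-TZVP//B3LYP-D3(BJ)/def2-SVP in the gas phase.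

Then we take the other standard state. For the harmonic treatment the entry is a barrier that comes to 7.5 kcal/mol above the reactant at its lowest located minimum, in free energy (harmonic, 1 M) at ωB97M-V/def2-TZVP//B3LYP-D3(BJ)/def2-SVP in the gas phase. For the low-mode treatment the entry is a barrier that comes to 7.0 kcal/mol above the reactant at its lowest located minimum, in free energy (low modes after Grimme, 1 M) at ωB97M-V/def2-TZVP//B3LYP-D3(BJ)/def2-SVP in the gas phase.

What about the zero? So far every value has started from the reactant at its lowest located minimum. The path has a minimum of its own at the reactant end, and from there we write a barrier that comes to 5.8 kcal/mol above the minimum at the reactant end of the path, in electronic energy at ωB97M-V/def2-TZVP//B3LYP-D3(BJ)/def2-SVP in the gas phase.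

Where does the step lead? The path ends with a reaction energy of -24.1 kcal/mol between the minima at the two ends of the path, in electronic energy at ωB97M-V/def2-TZVP//B3LYP-D3(BJ)/def2-SVP in the gas phase. The calculation also gives a reaction energy of -23.0 kcal/mol between the minima at the two ends of the path, in electronic energy at B3LYP-D3(BJ)/def2-SVP in the gas phase.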